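I start with what is drawn. The diene is `[cH:2]1[cH:3][cH:9]o[cH:1]1`, a five-membered ring with one oxygen. C1 and C9 are the two carbons next to that oxygen, and each carries one hydrogen. C2 and C3 are the two ring carbons between them. The partner is `[CH2:7]=[C:8](C)C#N`. Its alkene carbon C8 bears a methyl group and a cyano group. Its other alkene carbon, C7, is a plain methylene end.

Now the bonds. C9-C7 forms. C1-C8 forms. C9-C3 drops to a single bond, and C2-C1 drops to a single bond. C3-C2 rises to a double bond. C7-C8 drops to a single bond. The product is `C[C@:8]1(C#N)[CH2:7][C@@H:9]2[CH:3]=[CH:2][C@H:1]1O2`, a bicycle with the oxygen as a bridge between C1 and C9. At the saddle point the reacting atoms form a ring of six atoms, and the approach is exo.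

I need a convention before I touch any energy. In what comes next, barriers are counted from the separated molecules; unless something else is named they are given in electronic energy, in the gas phase, at B3LYP-D3(BJ)/def2-SVP. The saddle point and the minima on both sides were optimised there, and the other levels are single points on those structures.

How high is the barrier? How far does the number differ when only the level is changed? I take the shifts one by one, beginning with the levels built on the same functional name.

Taking away the correction term and keeping the basis set, in electronic energy in the gas phase, the change from B3LYP-D3(BJ)/def2-SVP to B3LYP/def2-SVP//B3LYP-D3(BJ)/def2-SVP raises the barrier, counted from the separated molecules, by 8.3 kcal/mol. With the other double-zeta basis set, in electronic energy in the gas phase, the change from B3LYP-D3(BJ)/def2-SVP to B3LYP/6-31G(d)//B3LYP-D3(BJ)/def2-SVP raises the barrier, counted from the separated molecules, by 7.2 kcal/mol (this shift includes the effect of dropping the dispersion correction).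

Next name in line: in electronic energy in the gas phase, the change from B3LYP-D3(BJ)/def2-SVP to PBE0-D3(BJ)/def2-TZVP//B3LYP-D3(BJ)/def2-SVP lowers the barrier, counted from the separated molecules, by 1.3 kcal/mol.

Then the two range-separated names. In electronic energy in the gas phase, the change from B3LYP-D3(BJ)/def2-SVP to ωB97X-D/def2-SVP//B3LYP-D3(BJ)/def2-SVP raises the barrier, counted from the separated molecules, by 2.1 kcal/mol. In electronic energy in the gas phase, the change from B3LYP-D3(BJ)/def2-SVP to ωB97M-V/def2-TZVP//B3LYP-D3(BJ)/def2-SVP raises the barrier, counted from the separated molecules, by 3.9 kcal/mol.

Now the barriers themselves, in the same order. I begin from the geometry's own level, where the climb comes out as a 17.8 kcal/mol barrier in electronic energy above the separated molecules at B3LYP-D3(BJ)/def2-SVP in the gas phase. The next single point yields a 26.1 kcal/mol barrier in electronic energy above the separated molecules at B3LYP/def2-SVP//B3LYP-D3(BJ)/def2-SVP in the gas phase. Beside it stands a 25.0 kcal/mol barrier in electronic energy above the separated molecules at B3LYP/6-31G(d)//B3LYP-D3(BJ)/def2-SVP in the gas phase. Then I have a 16.5 kcal/mol barrier in electronic energy above the separated molecules at PBE0-D3(BJ)/def2-TZVP//B3LYP-D3(BJ)/def2-SVP in the gas phase. After that comes a 19.9 kcal/mol barrier in electronic energy above the separated molecules at ωB97X-D/def2-SVP//B3LYP-D3(BJ)/def2-SVP in the gas phase. The last entry is a 21.7 kcal/mol barrier in electronic energy above the separated molecules at ωB97M-V/def2-TZVP//B3LYP-D3(BJ)/def2-SVP in the gas phase.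

What does the step return once the bicycle is made? For the geometry's own level the calculation finds a -6.3 kcal/mol reaction energy in electronic energy between the separate, relaxed molecules of the two sides at B3LYP-D3(BJ)/def2-SVP in the gas phase. The next two single points are a 1.8 kcal/mol reaction energy in electronic energy between the separate, relaxed molecules of the two sides at B3LYP/def2-SVP//B3LYP-D3(BJ)/def2-SVP in the gas phase and a -0.6 kcal/mol reaction energy in electronic energy between the separate, relaxed molecules of the two sides at B3LYP/6-31G(d)//B3LYP-D3(BJ)/def2-SVP in the gas phase. Then comes a -12.6 kcal/mol reaction energy in electronic energy between the separate, relaxed molecules of the two sides at PBE0-D3(BJ)/def2-TZVP//B3LYP-D3(BJ)/def2-SVP in the gas phase. The remaining pair is a -12.5 kcal/mol reaction energy in electronic energy between the separate, relaxed molecules of the two sides at ωB97X-D/def2-SVP//B3LYP-D3(BJ)/def2-SVP in the gas phase and a -11.7 kcal/mol reaction energy in electronic energy between the separate, relaxed molecules of the two sides at ωB97M-V/def2-TZVP//B3LYP-D3(BJ)/def2-SVP in the gas phase.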